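In `Cl[C:6]#[N+:4][O-:8].c1coc([CH:7]=[S:3])n1>>Cl[C:6]1=[N:4][O:8][C@@H:7](c2ncco2)[S:3]1` two new bonds have to be made, C6-S3 and O8-C7, and nothing has to break outright: C6-N4 drops from a triple to a double bond, and S3-C7 drops to a single bond. The left-hand molecule is a chain of four atoms: a chlorine on C6, C6 triply bonded to N4, and N4 bonded to O8, with a formal positive charge on N4 and a formal negative charge on O8. The right-hand molecule is built around the double bond between S3 and C7. S3 is a terminal sulfur with no other neighbour. C7 carries one hydrogen and an oxazole ring, attached through the ring carbon that stands between the ring oxygen and the ring nitrogen. The product holds a new five-membered ring made of C6, N4, O8, C7 and S3, and the formal charges are gone. In it C6 bears the chlorine, S3 and a double bond to N4, while C7 bears its hydrogen, the oxazole ring, O8 and S3.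

As drawn, this reaction is a 1,3-dipolar cycloaddition of a nitrile oxide to a thiocarbonyl group; a card (a summary in numbers, counted over reactions of one class) of that class is counted over 34 such reactions that we have computed ourselves; all of them pair a nitrile oxide with a thioaldehyde whose thioformyl group stands on a saturated carbon or an aromatic ring, or a thioketone; their size: 11 to 21 non-hydrogen atoms in all. The setting: electronic energy, ωB97M-V/def2-TZVP//B3LYP-D3(BJ)/def2-SVP, the gas phase; a barrier is measured from the separated molecules. Half of the card's barriers lie under 3.5 kcal/mol, half over it; the middle eight tenths reach from 1.7 kcal/mol to 5.5 kcal/mol. As an estimate for a member left out, the median of the others has a mean absolute error of 1.2 kcal/mol; for 79% of the members it lies within two kcal/mol. For this reaction the estimate, the median of the other members, is 3.6 kcal/mol. This reaction's barrier from the calculation itself is 1.4 kcal/mol. Against the card's middle eight tenths this barrier lies under the span's lower end. The estimate stands 2.2 kcal/mol too high, which is larger than the 1.2 kcal/mol that the card errs by on the mean. At the saddle point, C6-S3: between 2.35 Å and 2.49 Å in eight of ten of the card's reactions, 2.43 Å by the card's estimate, 2.48 Å in the calculation; O8-C7: between 2.34 Å and 2.57 Å in eight of ten of the card's reactions, 2.47 Å by the card's estimate, 2.57 Å in the calculation.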